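Student: In `C=C(O)[C:2](N)([O:5]C)[NH:9][CH3:1]>>[H]/[N:9]=[C:2](\N)C(=C)O.C[O:5][CH3:1]`, which bonds have to be made and broken, and how far does the barrier of such a step shift from one kind of calculation to another?

Tutor: In this step C1-O5 has to be made, C1-N9 and O5-C2 have to be broken, and C2-N9 rises to a double bond. Its class: steps of two public data sets, computed anew, in which bonds between the same elements form, break and change their order in the same pattern.

Let us read the reactant slowly. It is one neutral molecule built around C2, a saturated carbon with no hydrogen on it. C2 bears four groups: an amino group, a methoxy group attached through O5, a methylamino group attached through N9, and an enol carbon that carries a hydroxyl group and a methylene end. N9 has three neighbours: C2, the methyl carbon C1 and one hydrogen. O5 has two: C2 and a methyl carbon that carries no label, because none of its bonds changes. N9 and O5 are both attached to C2, and C1 is attached to N9.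

Now follow C1. This methyl group leaves N9 and attaches to O5, and O5 parts from C2 in the same step. At the saddle point the reacting atoms C1, N9, C2 and O5 form a ring of four atoms. The amino group, the hydroxyl group and the methylene end stand unchanged on both sides of the drawn reaction.

One molecule gives two. O5 now bears two methyl groups, as dimethyl ether, and C2 holds a new double bond to N9, which keeps its hydrogen, in an amidine that still carries the enol unit.

Barriers from the minimum at the reactant end of the path, in electronic energy, in the gas phase, on geometries optimised at B3LYP-D3(BJ)/def2-SVP. Between M06-2X/def2-TZVP and ωB97M-V/def2-TZVP this step's barrier moves by -3.8 kcal/mol: from 90.0 kcal/mol to 86.2 kcal/mol. Eight of ten of the 143 steps of its class computed alike show a move between -3.8 kcal/mol and -2.0 kcal/mol, with a median of -3.2 kcal/mol: this step lies at the lower edge of that span. A next step of this class computed alike: its barrier at M06-2X/def2-TZVP plus the class's median, give or take 1.2 kcal/mol, is what to expect at ωB97M-V/def2-TZVP: it held in eight of ten or more of these steps. For this step too the sum came within the allowance: 86.8 kcal/mol, 0.6 kcal/mol from its barrier at ωB97M-V/def2-TZVP; with nothing added the two barriers lie 3.8 kcal/mol apart; this step is one of the 143 steps counted.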